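`CC(C)c1cc[n:3]cc1.C=C[CH2:1][Br:6]`

Two bonds matter to me here: N3-C1 forms and C1-Br6 breaks, in `CC(C)c1cc[n:3]cc1.C=C[CH2:1][Br:6]>>C=C[CH2:1][n+:3]1ccc(C(C)C)cc1.[Br-:6]`.

The step drawn here, read from left to right, is a Menshutkin-type alkylation of an azine at nitrogen by an alkyl halide.

Start with the two reactants as drawn. The ring partner, `CC(C)c1cc[n:3]cc1`, is a six-membered ring with one nitrogen in it and an isopropyl group on the ring carbon opposite that nitrogen. N3 is that nitrogen; as drawn it carries no group and no charge. The other reactant, `C=C[CH2:1][Br:6]`, is a three-carbon chain with a terminal double bond at one end and bromine at the other. C1 is the methylene carbon that holds Br6, and the double bond starts on the neighbouring carbon. That double bond is drawn the same on both sides of the arrow, and the isopropyl group too, so neither appears among the bonds that change.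

On the right of the arrow stand two species. In `C=C[CH2:1][n+:3]1ccc(C(C)C)cc1` N3 carries the new bond to C1 and a formal positive charge, and the ring keeps its isopropyl group. Br6 ends up alone as the bromide ion `[Br-:6]`, with a formal negative charge. So two neutral molecules give one cation and one anion as drawn. C1 is the one atom that changes partners: it holds Br6 on the left and N3 on the right.

For the numbers, barriers are counted from the complex of the two partners; unless something else is named they are given in electronic energy, in a conductor-like polarizable continuum model of acetonitrile, at B3LYP-D3(BJ)/ma-def2-SVP (with p functions on hydrogen); the geometries were optimised in that medium too. Bond orders are Wiberg bond orders in the IAO basis. The calculation has to settle how high the climb is, where the transition state stands on the path and how far the bond changes have come there.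

Look at C1 and its two partners, N3 and Br6. 2% into the stretch of the path in which the bonds change, the electronic energy at B3LYP-D3(BJ)/ma-def2-SVP (with p functions on hydrogen) in a conductor-like polarizable continuum model of acetonitrile stands at 3.7 kcal/mol above the complex of the two partners; N3-C1 is 2.69 Å long (bond order 0.04), C1-Br6 is 2.11 Å long (0.83).

Where does the transition state lie? The transition state comes at 38% of the stretch of the path in which the bonds change.

And how high does it stand? The computed climb to it is a barrier in electronic energy above the complex of the two partners at B3LYP-D3(BJ)/ma-def2-SVP (with p functions on hydrogen) in a conductor-like polarizable continuum model of acetonitrile that comes to 8.9 kcal/mol. A second reading of the same transition state gives a barrier in electronic energy above the complex of the two partners at ωB97M-V/def2-TZVP//B3LYP-D3(BJ)/ma-def2-SVP (with p functions on hydrogen) in a conductor-like polarizable continuum model of acetonitrile that comes to 15.1 kcal/mol.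

How far have the bond changes come at the transition state? Judged by how far the bond changes have come at the transition state, 37% on average (under 40% early, over 60% late), the transition state is early; the per cent of the stretch says where it lies on the way, which is another measure. The path has a single stage.

Look once more at C1, N3 and Br6. 73% into the stretch of the path in which the bonds change, the electronic energy at B3LYP-D3(BJ)/ma-def2-SVP (with p functions on hydrogen) in a conductor-like polarizable continuum model of acetonitrile stands at 0.6 kcal/mol above the complex of the two partners; N3-C1 is 1.93 Å long (bond order 0.60), C1-Br6 is 2.88 Å long (0.11). At 73% of that stretch the path is not yet at its end: the energy there lies 27.0 kcal/mol above the minimum at the product end of the path. The calculation puts the step at a reaction energy of -26.4 kcal/mol in electronic energy between the minima at the two ends of the path at B3LYP-D3(BJ)/ma-def2-SVP (with p functions on hydrogen) in a conductor-like polarizable continuum model of acetonitrile.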